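We write the step on the board, `O=[C:3]=[C:1](Cl)Cl.CCC[C:8]#[C:2]C(F)(F)F>>CCC[C:8]1=[C:2](C(F)(F)F)[C:1](Cl)(Cl)[C:3]1=O`, and begin with what sits on the reacting atoms. C1 carries two chlorine atoms and is doubly bonded to C3, which also carries the oxygen. In the other molecule, the triple bond joins C8, which bears a propyl chain, to C2, which bears the trifluoromethyl group.

As drawn, from left to right, this step is a [2+2] cycloaddition of a ketene with an alkyne to a cyclobutenone.

Reading the product, we see that two bonds form, C1-C2 and C3-C8. C1-C3 drops to a single bond, and C8-C2, triple on the left, stands double on the right. The new ring has four carbons, with the two chlorine atoms still on C1 and the oxygen still on C3.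

The calculation locates the saddle point, and the minima on both sides, at B3LYP-D3(BJ)/def2-SVP. Every other level we take here is a single point on those geometries. Three questions now stand open on the board. How high is the barrier at the level of the geometries? What does each of the other levels give for this saddle point? How far does each of those barriers stand from the barrier at the level of the geometries?

What follows is electronic energy at B3LYP-D3(BJ)/def2-SVP in the gas phase, with each barrier counted from the separated molecules, wherever nothing else is named. The saddle point itself stands at a 14.8 kcal/mol barrier in electronic energy above the separated molecules at B3LYP-D3(BJ)/def2-SVP in the gas phase. Our first single point on it gives a 21.3 kcal/mol barrier in electronic energy above the separated molecules at M06-2X/6-311+G(d,p)//B3LYP-D3(BJ)/def2-SVP in the gas phase. The second single point gives a 12.2 kcal/mol barrier in electronic energy above the separated molecules at PBE0-D3(BJ)/def2-SVP//B3LYP-D3(BJ)/def2-SVP in the gas phase.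

Now the reaction energies, in the same order of levels. We begin again with a reaction energy that comes to -59.0 kcal/mol in electronic energy between the separate, relaxed molecules of the two sides at B3LYP-D3(BJ)/def2-SVP in the gas phase. Next on the board comes a reaction energy that comes to -55.9 kcal/mol in electronic energy between the separate, relaxed molecules of the two sides at M06-2X/6-311+G(d,p)//B3LYP-D3(BJ)/def2-SVP in the gas phase. Then we write a reaction energy that comes to -67.6 kcal/mol in electronic energy between the separate, relaxed molecules of the two sides at PBE0-D3(BJ)/def2-SVP//B3LYP-D3(BJ)/def2-SVP in the gas phase.

Last, we set each single point beside the level of the geometries, barrier by barrier. In electronic energy in the gas phase, the change from B3LYP-D3(BJ)/def2-SVP to M06-2X/6-311+G(d,p)//B3LYP-D3(BJ)/def2-SVP raises the barrier, counted from the separated molecules, by 6.5 kcal/mol. For the second single point, in electronic energy in the gas phase, the change from B3LYP-D3(BJ)/def2-SVP to PBE0-D3(BJ)/def2-SVP//B3LYP-D3(BJ)/def2-SVP lowers the barrier, counted from the separated molecules, by 2.6 kcal/mol.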